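The step as drawn: `Cc1nnc([S@+]([O-])C[C:2](c2ccc([N+](=O)[O-])cc2)=[O:7])s1.[FeH2:4]<-1<-2(<-[P:3](CC[NH:1]1CC[P]2(C)C)(C)C)<-[C-]#[O+]>>Cc1nnc([S@+]([O-])C[C@H:2](c2ccc([N+](=O)[O-])cc2)[O-:7])s1.[FeH+:4]<-1<-2(<-[C-]#[O+])<-[P](CC[NH:1]2CC[P:3]1(C)C)(C)C`. Start at the methyl group on the thiadiazole ring. That ring carries a sulfur bearing an oxygen, and the sulfur leads through a methylene to the ketone carbon C2, which holds O7 and a para-nitrophenyl ring. The other molecule is built around the metal, Fe4, which holds the hydrides H4a and H4b. The amine nitrogen N1, bonded to Fe4, carries H1 and sits between ethylene links that run to the phosphorus atoms. The ligands on Fe4 at the start include carbon monoxide and an amine pincer with two dimethylphosphino arms. Energies and geometries were computed with a neural network potential named OrbMol v2. At the start the two molecules form a single complex. As drawn, the step is a hydride transfer from iron to a carbonyl carbon, which gives an ion pair. As drawn, C2-H4b forms while Fe4-H4b breaks. The complex was taken as a singlet throughout.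

The forecaster was given the structures, the type of step, the method and a remark on the start, and no number. The forecaster read the iron as a low-spin centre with H4b opposite H4a, and took the bond from Fe4 to H4b to be long, weak and ready to leave as hydride. The amine and the small phosphorus arms seemed to give the metal more electron density than the carbon monoxide took away, and those arms left the approach open. The forecaster judged the acceptor unusually good, with the nitrophenyl ring and the sulfinyl-bearing methylene both stabilising the alkoxide developing on O7. H1 was pictured as hydrogen-bonding to O7 from the start and tightening along the path, offsetting most of the cost of separating charge in the gas phase, perhaps with electrostatic help from the sulfinyl oxygen. The forecaster therefore looked for a low barrier, paid mainly in pyramidalising C2 and pulling charge apart, with an early to midway saddle point and the bond to iron stretched only a little. The product was pictured as a cationic iron with an open site, paired with an alkoxide held by H1 and by strong Coulomb attraction. The lost carbonyl pi bond seemed repaid by the new carbon-hydrogen bond and the stabilised anion, which pointed to a slightly downhill step.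

Now the path itself, taking the moving hydrogen first. C2-H4b is 1.68 Å in the transition state. For C2-H4b at the saddle the guess came to 1.75 Å, 0.07 Å too long. At the saddle point Fe4-H4b reads 1.63 Å. The guess for Fe4-H4b in the transition structure, 1.62 Å, ended up 0.01 Å too short. Next come the carbonyl and its partner on nitrogen. O7-C2 is 1.24 Å at the saddle point. At the transition state O7···H1 reads 2.10 Å, and at the saddle point N1-H1 reads 1.02 Å. Then the remaining ligands on the metal. At the transition state Fe4-N1 comes to 2.08 Å, and Fe4-H4a is 1.55 Å at the saddle point. Bond lengths at the start and the end are left out, as too few were checked. The drawing leaves it out, but at the end H4b is still held by Fe4 as well. H1 stays on N1, and at the end it holds O7 in an ion pair, and its own move was not followed.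

Now the energies. OrbMol v2 approximates ωB97M-V/def2-TZVPD, and a small network trained at this level on like steps corrected its electronic energies. The electronic energies include no zero-point energy, while a hydrogen moves in this step. Barriers count from the starting form, as gas-phase electronic energy. The step takes a climb of 5.2 kcal/mol to the saddle point. The start is one located arrangement of the partners, in one conformer, which need not be the lowest. The forecast of 8.0 kcal/mol for the barrier came out 2.8 kcal/mol too high. The step ends 3.6 kcal/mol below its start. On end minus start the forecaster gave -3.0 kcal/mol, which is 0.6 kcal/mol too high.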